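`O[c:8]1[nH]cn[cH:6]1`

What sits on the reacting atoms? In all four members the reactant is a five-membered ring with two nitrogen atoms, and the reacting atoms are two neighbouring ring carbons and one hydrogen. C6 carries H6 and is bonded to the ring nitrogen that bears no hydrogen. C8 is bonded to the ring nitrogen that bears a hydrogen, and C8 also carries the group that varies. The hydroxy member, written out, is `O[c:8]1[nH]cn[cH:6]1>>O[C@@H:8]1NC=[N+]=[C-:6]1`.

Which bonds change? C6-H6 breaks and C8-H6 forms. At the transition state C6, C8 and H6 make a ring of three atoms. In the product C8 has four single bonds, and C6 is drawn with a negative formal charge beside a positively charged nitrogen.

What differs from member to member? Only the group on C8, directly on the atom that takes up H6. Two members bind it through oxygen: `Oc1cnc[nH]1` and `COc1cnc[nH]1`. The formyl member binds it through a carbonyl carbon, `O=Cc1cnc[nH]1`. The hydrogen member has nothing but hydrogen there, `c1c[nH]cn1`.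

What would one expect from the structures alone? The forecaster reasoned that an oxygen lone pair should push density into C8 and make it a better acceptor for H6, a mistaken premise, since such a lone pair pushes density onto the neighbouring carbon, C6. It reasoned that the product should gain as well, with saturated C8 flanked by oxygen and nitrogen. The forecaster judged the methoxy group to be the slightly stronger donor, so it expected that member to have the smallest barrier, with the hydroxy member expected just above. The hydrogen member was expected in the middle, with neither help nor hindrance. The forecaster argued that the formyl group would lose its conjugation with the ring once C8 is saturated, and that its withdrawal would drain C8. It expected the formyl member to have the largest barrier.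

How high are the barriers? On the convention: barriers are counted from the reactant as the data set optimised it; unless something else is named they are given in electronic energy, in the gas phase, at ωB97X-D3/def2-TZVP. The energies at ωB97X-D3/def2-TZVP are those of the data set of Grambow, Pattanaik and Green; the set checked for each saddle point that the motion of the imaginary mode fits the bonds that change and reports no path followed down from any of them; bond orders, charges and any energy named at B3LYP-D3(BJ)/def2-SVP are ours, on the data set's geometries. For the ranking, the blind forecast that the barriers would rise in the order the methoxy member, the hydroxy member, the hydrogen member and the formyl member does not hold: in rising order of the barrier in electronic energy at ωB97X-D3/def2-TZVP in the gas phase (above the reactant as the data set optimised it): the hydroxy member, 78.2 kcal/mol; the methoxy member, 79.8 kcal/mol, and the hydrogen member, 80.1 kcal/mol, about the same; the formyl member, 85.0 kcal/mol. The four values span a range of 6.8 kcal/mol between the smallest and the largest value of the barrier in electronic energy at ωB97X-D3/def2-TZVP in the gas phase (above the reactant as the data set optimised it) in the series.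

Does the reaction energy go along with the barrier? The computed values are a reaction energy for the hydroxy member of 70.2 kcal/mol in electronic energy at ωB97X-D3/def2-TZVP in the gas phase (between the two sides as the data set optimised them) and a reaction energy for the hydrogen member of 69.2 kcal/mol in electronic energy at ωB97X-D3/def2-TZVP in the gas phase (between the two sides as the data set optimised them). Then come a reaction energy for the methoxy member of 73.7 kcal/mol in electronic energy at ωB97X-D3/def2-TZVP in the gas phase (between the two sides as the data set optimised them) and a reaction energy for the formyl member of 75.8 kcal/mol in electronic energy at ωB97X-D3/def2-TZVP in the gas phase (between the two sides as the data set optimised them). The guess that the product would gain from oxygen on C8 does not hold at this level: neither oxygen-bearing member has a lower reaction energy than the hydrogen member. Among the four members, in every pair that differs in both, the lower barrier in electronic energy at ωB97X-D3/def2-TZVP in the gas phase goes with the lower reaction energy; in one further pair the barrier differs though the reaction energy does not.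

How far have the two bonds to H6 come at the saddle point? A word on definitions: charges are IAO charges and bond orders are Wiberg bond orders in the IAO basis, at B3LYP-D3(BJ)/def2-SVP on the data set's geometries. By these measures the transition state is late in all four members. For the forming bond the calculation finds, in rising order of the share of its change in bond order that C8-H6 has made at the transition state: the formyl member, 58%, and the hydrogen member, 58%, about the same; the hydroxy member, 67%, and the methoxy member, 68%, about the same. For the breaking bond, in rising order of the share of its change in bond order that C6-H6 has made at the transition state: the hydrogen member, 62%, and the formyl member, 63%, about the same; the hydroxy member, 71%, and the methoxy member, 73%, about the same. Within the two oxygen-bearing members, at the transition state of the hydroxy member, C6-H6 and C8-H6 are about equally far along, and C6-H6 and C8-H6 are about equally far along at the transition state of the methoxy member.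

What charge does H6 carry at the saddle point? The members stand, in rising order of the charge on H6 at the transition state: the methoxy member, 0.19 e, and the hydroxy member, 0.21 e, about the same; the hydrogen member, 0.24 e, and the formyl member, 0.25 e, about the same. Among the four members, in every pair that differs in both, the lower barrier in electronic energy at ωB97X-D3/def2-TZVP in the gas phase goes with the less positive charge on H6 at the transition state; in two further pairs the barrier differs though that charge does not.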